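`[H]/N=[CH:9]/[C:3](C)=[C:4](/C)[O:7]C`

Four atoms carry all the change in this step: C9, C3, C4 and O7, and at the saddle point they form a ring of four atoms. The starting material is `[H]/N=C/C(C)=C(/C)OC`, written with labels as `[H]/N=[CH:9]/[C:3](C)=[C:4](/C)[O:7]C`. In it the imine carbon C9 is bonded to C3, C3 is doubly bonded to C4, and C4 holds the methoxy oxygen O7. C3 and C4 each bear a methyl group as well.

The products are `[H]/N=[CH:9]/[O:7]C` and `C[C:4]#[C:3]C`. To get there the molecule has to hand the imine carbon over to the oxygen. C9-O7 forms. C3-C9 breaks, and C4-O7 breaks. What remains of the old alkene is the pair C3 and C4 with their two methyl groups, drawn in the product with a triple bond between them. The whole event is a fragmentation of one molecule into two.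

For a chemist who wants to use a computed barrier, two questions are open. How high is the climb to this four-membered saddle point? And how much does the number depend on the level at which the energy is evaluated?

The geometries were optimised at B3LYP-D3(BJ)/def2-SVP, and the other levels are single points on those structures. A word on conventions comes before any energy: what follows is electronic energy at B3LYP-D3(BJ)/def2-SVP in the gas phase wherever nothing else is named, with each barrier counted from the minimum at the reactant end of the path.

For the height of the climb, with the saddle point and the minima on both sides kept as optimised at B3LYP-D3(BJ)/def2-SVP, the barrier in electronic energy above the minimum at the reactant end of the path in the gas phase comes to 90.9 kcal/mol at B3LYP-D3(BJ)/def2-SVP, 90.4 kcal/mol at B3LYP/def2-SVP and 93.4 kcal/mol at M06-2X/def2-TZVP.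

The reaction energies belong to the same set of structures. At the geometry's own level the fragmentation has a reaction energy in electronic energy between the minima at the two ends of the path at B3LYP-D3(BJ)/def2-SVP in the gas phase that comes to 31.1 kcal/mol. Next to it stands a reaction energy in electronic energy between the minima at the two ends of the path at B3LYP/def2-SVP//B3LYP-D3(BJ)/def2-SVP in the gas phase that comes to 29.2 kcal/mol. The third value is a reaction energy in electronic energy between the minima at the two ends of the path at M06-2X/def2-TZVP//B3LYP-D3(BJ)/def2-SVP in the gas phase that comes to 25.8 kcal/mol.

Now the shifts of the barrier against the geometry's own level, in the same order. In electronic energy in the gas phase, the change from B3LYP-D3(BJ)/def2-SVP to B3LYP/def2-SVP//B3LYP-D3(BJ)/def2-SVP moves the barrier, counted from the minimum at the reactant end of the path, by 0.5 kcal/mol, which counts as about the same. In electronic energy in the gas phase, the change from B3LYP-D3(BJ)/def2-SVP to M06-2X/def2-TZVP//B3LYP-D3(BJ)/def2-SVP raises the barrier, counted from the minimum at the reactant end of the path, by 2.5 kcal/mol.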